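One starting structure, `C[C@:4]1(C2CCC2)[CH2:9][C:1](=O)[O:8]1`, can come apart in two ways, and the two ways differ in which pair of opposite ring bonds gives way. The molecule holds two rings of four atoms each, one made of carbon alone and the other containing an oxygen. Read round the ring with the oxygen: C4 carries the methyl group and the cyclobutyl ring, C9 is a methylene carbon, C1 is the carbonyl carbon, and O8 links C1 back to C4.

One way out is the loss of carbon dioxide, drawn as `C[C@:4]1(C2CCC2)[CH2:9][C:1](=O)[O:8]1>>C[C:4](C1CCC1)=[CH2:9].O=[C:1]=[O:8]`. Here C9-C1 breaks and C4-O8 breaks, C9-C4 rises to a double bond and O8-C1 rises to a double bond. The other way out is the loss of a ketene, drawn as `C[C@:4]1(C2CCC2)[CH2:9][C:1](=O)[O:8]1>>C[C:4](C1CCC1)=[O:8].O=[C:1]=[CH2:9]`. Here C9-C4 breaks and O8-C1 breaks, C9-C1 rises to a double bond and C4-O8 rises to a double bond, and the two fragments are `CC(=O)C1CCC1` and `[CH2:9]=[C:1]=O`. The pair that breaks on one path is thus the pair that gains double-bond character on the other. The ring of carbon alone stays whole on both paths, and the carbonyl oxygen stays on C1 on both.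

That leaves open questions. What lengths do the breaking bonds reach at each transition state? How high is each barrier, counted from the same reactant? What sets the two transition states apart?

Take the carbon dioxide path to its saddle point, where the optimised structure has 1.74 Å for C9-C1 and 2.24 Å for C4-O8 at the transition state of the loss of carbon dioxide path. To put a figure on the progress of these bonds, a scale is needed: the bond orders are of Wiberg's kind, in the IAO basis, at B3LYP-D3(BJ)/def2-SVP. On that scale, the two breaking bonds have made 59% of their change in bond order on average at the transition state of the loss of carbon dioxide path.

Now the other pair of ring bonds. The optimised structure for the ketene path has 2.38 Å for C9-C4 and 1.63 Å for O8-C1 at the transition state of the loss of a ketene path. For this structure, the two breaking bonds have made 57% of their change in bond order on average.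

With both structures described, the energies come next. Energies are given in electronic energy at ωB97M-V/def2-TZVP//B3LYP-D3(BJ)/def2-SVP in the gas phase, unless something else is named, and a barrier is counted from the reactant at its lowest located minimum. Both barriers start from `C[C@]1(C2CCC2)CC(=O)O1`, and going from the loss of carbon dioxide path to the loss of a ketene path raises the barrier in electronic energy above the reactant at its lowest located minimum at ωB97M-V/def2-TZVP//B3LYP-D3(BJ)/def2-SVP in the gas phase by 20.2 kcal/mol, from 36.5 kcal/mol to 56.7 kcal/mol. In the calculation, the loss of carbon dioxide path is favoured over the loss of a ketene path, of the paths computed.

What separates the two transition states? A natural place to begin is the balance between the two breaking bonds within each path. The synchronicity at the transition state of the loss of carbon dioxide path, 0.60, is smaller than that at the transition state of the loss of a ketene path, 0.79. Which bond of each pair has come further? C4-O8 is further along than C9-C1 at the transition state of the loss of carbon dioxide path, and at the transition state of the loss of a ketene path, C9-C4 is further along than O8-C1. Where on its path does each saddle point stand? The transition state is central in both paths.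

What of the separated fragments on each product side? The reaction energy in electronic energy between the separate, relaxed molecules of the two sides at ωB97M-V/def2-TZVP//B3LYP-D3(BJ)/def2-SVP in the gas phase on the loss of a ketene path, 30.2 kcal/mol, is higher than that on the loss of carbon dioxide path, -4.1 kcal/mol.

And the barriers at the level that supplied the geometries? The barrier in electronic energy above the reactant at its lowest located minimum at B3LYP-D3(BJ)/def2-SVP in the gas phase on the loss of a ketene path, 52.3 kcal/mol, is higher than that on the loss of carbon dioxide path, 31.7 kcal/mol.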